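Which bonds have to be made in `CC(C)(C)OC(=O)[CH:6]=[N+:2]=[N-:3].FC(F)C[C:9]#[CH:7]>>CC(C)(C)OC(=O)[C@H:6]1[N:2]=[N:3][CH:7]=[C:9]1CC(F)F`? C6-C9 and N3-C7 are the two that form, and a sceptic takes nothing beyond the drawing on trust. C6 carries the ester group and one hydrogen, and it is bonded to N2. C9 carries the difluoroethyl side chain, and C7 carries the terminal hydrogen. What gives way? C6-N2 drops to a single bond. C9-C7 is drawn triple in the alkyne and double in the product. The drawn product holds a ring of five atoms: C6, N2, N3, C7 and C9. The step drawn here, read from left to right, is a 1,3-dipolar cycloaddition of a diazo compound to an alkyne.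

What has to be known next? The saddle point and the minima on both sides were optimised at B3LYP-D3(BJ)/def2-SVP, and every other level used here is a single point on those geometries. Here the level is B3LYP-D3(BJ)/def2-SVP in the gas phase, energies are told in electronic energy and a barrier is measured from the separated molecules, save where something else is named. Two questions stay open. How high is the barrier at each level? And how far does the number differ from one level to another?

The differences come in turn. Keep the basis set to begin with: from B3LYP-D3(BJ)/def2-SVP to B3LYP/def2-SVP//B3LYP-D3(BJ)/def2-SVP the barrier, counted from the separated molecules, rises by 8.0 kcal/mol; both barriers are in electronic energy in the gas phase. Now keep the functional and change the basis set: from B3LYP-D3(BJ)/def2-SVP to B3LYP-D3(BJ)/def2-TZVP//B3LYP-D3(BJ)/def2-SVP the barrier, counted from the separated molecules, rises by 4.4 kcal/mol; both barriers are in electronic energy in the gas phase. Functional and basis set both differ in the next case: from B3LYP-D3(BJ)/def2-SVP to M06-2X/6-31G(d)//B3LYP-D3(BJ)/def2-SVP the barrier, counted from the separated molecules, rises by 2.9 kcal/mol; both barriers are in electronic energy in the gas phase. Back on the opening basis set with another functional, from B3LYP-D3(BJ)/def2-SVP to PBE0-D3(BJ)/def2-SVP//B3LYP-D3(BJ)/def2-SVP the barrier, counted from the separated molecules, moves by 0.5 kcal/mol: the two values count as about the same; both barriers are in electronic energy in the gas phase. The remaining case again differs in both functional and basis set: from B3LYP-D3(BJ)/def2-SVP to ωB97X-D/6-311+G(d,p)//B3LYP-D3(BJ)/def2-SVP the barrier, counted from the separated molecules, rises by 5.8 kcal/mol; both barriers are in electronic energy in the gas phase.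

That leaves the barriers themselves, level by level. With the saddle point and the minima on both sides kept as optimised at B3LYP-D3(BJ)/def2-SVP, the barrier in electronic energy above the separated molecules in the gas phase comes to 13.1 kcal/mol at B3LYP-D3(BJ)/def2-SVP, 21.1 kcal/mol at B3LYP/def2-SVP, 17.5 kcal/mol at B3LYP-D3(BJ)/def2-TZVP, 16.0 kcal/mol at M06-2X/6-31G(d), 12.6 kcal/mol at PBE0-D3(BJ)/def2-SVP and 18.9 kcal/mol at ωB97X-D/6-311+G(d,p).

What of the other end of the path, where the ring stands closed? The series opens with a reaction energy of -48.8 kcal/mol at B3LYP-D3(BJ)/def2-SVP in the gas phase, in electronic energy, between the separate, relaxed molecules of the two sides. Beside it stand a reaction energy of -41.4 kcal/mol at B3LYP/def2-SVP//B3LYP-D3(BJ)/def2-SVP in the gas phase, in electronic energy, between the separate, relaxed molecules of the two sides and a reaction energy of -41.8 kcal/mol at B3LYP-D3(BJ)/def2-TZVP//B3LYP-D3(BJ)/def2-SVP in the gas phase, in electronic energy, between the separate, relaxed molecules of the two sides. The series goes on with a reaction energy of -53.5 kcal/mol at M06-2X/6-31G(d)//B3LYP-D3(BJ)/def2-SVP in the gas phase, in electronic energy, between the separate, relaxed molecules of the two sides and a reaction energy of -56.9 kcal/mol at PBE0-D3(BJ)/def2-SVP//B3LYP-D3(BJ)/def2-SVP in the gas phase, in electronic energy, between the separate, relaxed molecules of the two sides. It closes with a reaction energy of -50.3 kcal/mol at ωB97X-D/6-311+G(d,p)//B3LYP-D3(BJ)/def2-SVP in the gas phase, in electronic energy, between the separate, relaxed molecules of the two sides.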